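A: Start with the groups in `C[SiH:4](C)[O:6]/[CH:1]=[CH:7]\[C:2](c1ccc(Cl)cc1)=[O:8]>>C[SiH:4](C)[O:8]/[C:2](c1ccc(Cl)cc1)=[CH:7]\[CH:1]=[O:6]`. Si4 carries two methyl groups and a hydrogen, and it sits on O6. O6 is bonded to C1, which carries a hydrogen and is double-bonded to C7. C7 is joined to C2, which bears the chlorophenyl ring and the carbonyl oxygen O8.

B: So the chain O6, C1, C7, C2, O8 has an oxygen at each end, and Si4 stands on one of them.

A: Yes. O8-Si4 forms and O6-Si4 breaks. C2-C7 rises to a double bond, C1-O6 rises to a double bond, O8-C2 drops to a single bond and C7-C1 drops to a single bond. The step drawn here, read from left to right, is a 1,5-shift of a silyl group between the two oxygens of a silyl enol ether of a 1,3-dicarbonyl compound.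

B: How high is the saddle point on the way from one oxygen to the other? And how many figures can that one saddle point carry?

A: Energies are given in electronic energy at ωB97M-V/def2-TZVP//B3LYP-D3(BJ)/def2-SVP in the gas phase, unless something else is named, and a barrier is counted from the reactant at its lowest located minimum. The step then has a barrier of 7.7 kcal/mol in electronic energy above the reactant at its lowest located minimum at ωB97M-V/def2-TZVP//B3LYP-D3(BJ)/def2-SVP in the gas phase.

B: That is the bare electronic energy. What comes with zero-point energy?

A: With that term, the step has a barrier of 7.7 kcal/mol in electronic energy with zero-point energy above the reactant at its lowest located minimum at ωB97M-V/def2-TZVP//B3LYP-D3(BJ)/def2-SVP in the gas phase.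

B: And enthalpy?

A: Enthalpy places the step at a barrier of 6.9 kcal/mol in enthalpy above the reactant at its lowest located minimum at ωB97M-V/def2-TZVP//B3LYP-D3(BJ)/def2-SVP in the gas phase.

B: What comes next?

A: The free energy of activation is the difference in Gibbs energy between the saddle point and the starting minimum, the quantity that enters a rate constant. Going from electronic energy to free energy (harmonic, 1 atm) at B3LYP-D3(BJ)/def2-SVP in the gas phase raises the barrier, counted from the reactant at its lowest located minimum, by 2.1 kcal/mol. In the harmonic treatment, the step has a barrier of 9.8 kcal/mol in free energy (harmonic, 1 atm) above the reactant at its lowest located minimum at ωB97M-V/def2-TZVP//B3LYP-D3(BJ)/def2-SVP in the gas phase.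

B: What about the low modes?

A: Treated after Grimme, they give a barrier of 8.9 kcal/mol in free energy (low modes after Grimme, 1 atm) above the reactant at its lowest located minimum at ωB97M-V/def2-TZVP//B3LYP-D3(BJ)/def2-SVP in the gas phase.

B: And the standard state?

A: With the other standard state, the Grimme treatment gives a barrier of 8.9 kcal/mol in free energy (low modes after Grimme, 1 M) above the reactant at its lowest located minimum at ωB97M-V/def2-TZVP//B3LYP-D3(BJ)/def2-SVP in the gas phase.

B: From where is all of this counted? The drawing holds one molecule.

A: The minimum at the reactant end of the path is a starting point of its own. Counted from it, the step has a barrier of 7.7 kcal/mol in electronic energy above the minimum at the reactant end of the path at ωB97M-V/def2-TZVP//B3LYP-D3(BJ)/def2-SVP in the gas phase.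

B: Where does the step lead?

A: The path has a 0.3 kcal/mol reaction energy in electronic energy between the minima at the two ends of the path at B3LYP-D3(BJ)/def2-SVP in the gas phase. It shows a 1.0 kcal/mol reaction energy in electronic energy between the minima at the two ends of the path at ωB97M-V/def2-TZVP//B3LYP-D3(BJ)/def2-SVP in the gas phase.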